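`CCC(=O)[C:7](=[O:4])[CH:6]=[C:3]=[O:9].[CH2:5]=[O:8]>>CCC(=O)[C:7]1=[CH:6][C:3](=[O:9])[O:8][CH2:5][O:4]1`

`CCC(=O)[C:7](=[O:4])[CH:6]=[C:3]=[O:9].C[CH:5]=[O:8]>>CCC(=O)[C:7]1=[CH:6][C:3](=[O:9])[O:8][C@H:5](C)[O:4]1`

The two reactions shown share their class: either one, taken from left to right as drawn, is a [4+2] cycloaddition of an alpha-oxoketene with a carbonyl compound to a 1,3-dioxin-4-one.

A single group separates the two structures: the methyl member has a methyl group in place of one of the two hydrogens that C5 bears in the hydrogen member. On the left-hand side of each reaction stand two separate molecules: the alpha-oxoketene, identical in both members, and the carbonyl compound, which is formaldehyde in the hydrogen member and acetaldehyde in the methyl member. On the right-hand side stands one molecule, with a six-membered ring of C7, C6, C3, O8, C5 and O4. In both members the right-hand side has two bonds that the left-hand side lacks, O4-C5 and C3-O8, and no bond between two atoms is gone. Three double bonds of the left-hand side are gone as double bonds: C5-O8, O4-C7 and C6-C3 each drops to a single bond. C7-C6 rises to a double bond. The changed group stands on C5 on both sides, directly on an atom whose bonds change: on the left-hand side on the carbonyl carbon, on the right-hand side on the ring carbon between O4 and O8.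

Reaction energies are ranked with their signs, the more negative being the lower, and not ranked at 1.0 kcal/mol or less apart; what is compared throughout is the electronic reaction energy in the gas phase; for both members the reaction energy is taken between the separate, relaxed molecules of the two sides, right-hand side less left-hand side; the same structures, those optimised at B3LYP-D3(BJ)/def2-SVP, are used at both levels.

The hydrogen member's reaction energy at B3LYP/def2-SVP amounts to -27.7 kcal/mol, the methyl member's to -24.7 kcal/mol, so that the hydrogen member lies 3.0 kcal/mol lower.

At B3LYP-D3(BJ)/def2-SVP the hydrogen member shows a reaction energy of -31.2 kcal/mol, the methyl member one of -29.1 kcal/mol: a difference of 2.1 kcal/mol, and the hydrogen member lies lower.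

Run the methyl member's reaction forwards and the hydrogen member's backwards, on paper: the energy of that exchange is the methyl member's reaction energy less the hydrogen member's.

Putting B3LYP-D3(BJ)/def2-SVP in place of B3LYP/def2-SVP shifts the hydrogen member's reaction energy by -3.5 kcal/mol and the methyl member's by -4.4 kcal/mol: the difference goes from +3.0 kcal/mol to +2.1 kcal/mol, a change of 0.9 kcal/mol.

In this class, where 824 pairs of 468 reactions are counted, one reaction energy shifts by 5.6 kcal/mol and a pair's difference by 0.5 kcal/mol (median sizes); in eight pairs out of ten the difference changes by 1.1 kcal/mol at most; a lower member can be named at B3LYP/def2-SVP in 568 pairs: at B3LYP-D3(BJ)/def2-SVP the same member is lower in 499, the other in 1, and the call is too close in 68; that count includes this pair.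

For a pair of the class that was not counted, estimate the difference at B3LYP-D3(BJ)/def2-SVP by the one at B3LYP/def2-SVP; eight times out of ten the two lie within 1.1 kcal/mol; the ranking is kept in 499 of 568 ranked pairs; the 0.5 kcal/mol of a difference compares with 5.6 kcal/mol for a reaction energy on its own: at least double; the counts compare one setting with the other and give no verdict on either level.

Carried over unchanged, this pair's difference would be off by 0.9 kcal/mol, within the 1.1 kcal/mol allowed; at B3LYP/def2-SVP as at B3LYP-D3(BJ)/def2-SVP, the lower reaction energy belongs to the hydrogen member.

How often such an estimate holds was counted on some computed cases of the class; for further cases it may hold less often.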